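`C/[N+:1]([CH2-:4])=[CH:7]/C#N.CN(C)[CH:3]=[CH2:5]`

Two bonds have to be made, C7-C5 and C4-C3, and the drawing shows none broken outright: `C/[N+:1]([CH2-:4])=[CH:7]/C#N.CN(C)[CH:3]=[CH2:5]>>CN(C)[C@@H:3]1[CH2:4][N:1](C)[C@@H:7](C#N)[CH2:5]1`. As drawn, from left to right, this step is a 1,3-dipolar cycloaddition of an azomethine ylide to an alkene. One molecule is the ylide, a chain of three atoms running C4, N1, C7. N1, in the middle, carries the formal positive charge and a methyl group, and a double bond joins it to C7. C4, at one end, is a methylene carbon with the formal negative charge. C7, at the other end, bears one hydrogen and the cyano group. The other molecule is the alkene, in which a double bond joins C3 and C5. C3 bears one hydrogen and the dimethylamino group, and C5 is a terminal methylene carbon. The new bond C7-C5 links the cyano-bearing carbon of the ylide to the methylene end of the alkene. The new bond C4-C3 links the methylene carbon of the ylide to the carbon with the dimethylamino group. C5-C3 drops to a single bond, and so does N1-C7. The product is a neutral five-membered ring of N1, C4, C3, C5 and C7, with N1 as an uncharged amine nitrogen and with C3 and C7 as stereocentres. In this class two molecules meet at the saddle point; level, geometries and harmonic frequencies: B3LYP-D3(BJ)/def2-SVP; ideal gases, 298.15 K, 1 atm each; barriers count from the separated molecules. This step's numbers are for its endo transition state. To the electronic barrier are added the changes in zero-point energy and thermal enthalpy and the entropy term, which is minus the temperature times the change in entropy. This step's barrier: 6.1 kcal/mol in electronic energy, 21.1 kcal/mol in free energy; the correction is +15.0 kcal/mol. The entropy term alone comes to +14.2 kcal/mol: at the saddle point two molecules move as one unit, and free motion has turned into vibration. 62 of this class's steps give a median correction of +14.4 kcal/mol; their middle four fifths span +13.5 kcal/mol to +15.2 kcal/mol; the step told here lies inside that range. With 14.4 kcal/mol added, the electronic barrier met the barrier in free energy within 0.9 kcal/mol in at least four of five counted steps; the same serves for a further step of the class. Here: 6.1 kcal/mol plus 14.4 kcal/mol makes 20.5 kcal/mol, against 21.1 kcal/mol computed: 0.6 kcal/mol apart, inside the margin.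

How often such an estimate holds was counted on some computed cases of the class; for further cases it may hold less often.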